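`COC[C@@H:7]1[CH:5]=[C:6](C(F)(F)F)[O:1]1`

The one change between these two substrates is the group on C7: methoxymethyl in `COC[C@@H:7]1[CH:5]=[C:6](C(F)(F)F)[O:1]1`, cyclopropyl in `FC(F)(F)[C:6]1=[CH:5][C@@H:7](C2CC2)[O:1]1`. Each molecule is a four-membered ring of one oxygen and three carbons, with a trifluoromethyl group on one ring carbon. Going round by labels, the ring runs O1, C6, C5, C7 and back to O1. C6 carries the trifluoromethyl group and a double bond to C5, and C7 carries a hydrogen and the varied group. The cyclopropyl group is a three-membered carbon ring joined through one of its carbons, and the methoxymethyl group is a methylene carbon bearing a methoxy oxygen.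

The step as drawn for the methoxymethyl member is `COC[C@@H:7]1[CH:5]=[C:6](C(F)(F)F)[O:1]1>>COC/[CH:7]=[CH:5]/[C:6](C(F)(F)F)=[O:1]`, and for the cyclopropyl member it is `FC(F)(F)[C:6]1=[CH:5][C@@H:7](C2CC2)[O:1]1>>FC(F)(F)[C:6](/[CH:5]=[CH:7]/C1CC1)=[O:1]`. Reading the labels, O1-C7 breaks, O1-C6 rises to a double bond, C5-C7 rises to a double bond and C6-C5 drops to a single bond. The ring opens to a chain. The varied group sits directly on C7, an atom that loses a bond in this step.

A chemist looking at that pair has a few plain questions. What does the swap on C7 do to the barrier? What does the transition state of each member look like? How stretched is the breaking bond, and what charge sits at each end of it? Where does each ring opening end up?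

Start with the barrier. For the energies, unless something else is named, an energy here is an electronic energy at ωB97M-V/def2-TZVP on geometries from B3LYP-D3(BJ)/def2-SVP in the gas phase, and a barrier is counted from the reactant at its lowest located minimum. On that footing, from the cyclopropyl member to the methoxymethyl member the barrier in electronic energy above the reactant at its lowest located minimum at ωB97M-V/def2-TZVP//B3LYP-D3(BJ)/def2-SVP in the gas phase goes up by 4.3 kcal/mol, from 20.4 kcal/mol to 24.7 kcal/mol.

Now the saddle point of each member, where by bond order is meant the Wiberg bond order in the IAO basis, by charge the IAO charge, at B3LYP-D3(BJ)/def2-SVP. For the position along the path, the transition state is central in both members. The group stands on C7. The bond to ask about next is O1-C7, along with the two atoms at its ends. Setting the optimised structures side by side, the two members are about the same in the O1-C7 distance, the charge on O1 and the charge on C7, all at the transition state.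

Then the end of the step. The chains that come out are `COC/[CH:7]=[CH:5]/[C:6](=[O:1])C(F)(F)F` from the methoxymethyl member and `[O:1]=[C:6](/[CH:5]=[CH:7]/C1CC1)C(F)(F)F` from the cyclopropyl member, each with a carbonyl at C6 and a double bond between C5 and C7. How much energy separates each ring from its chain? In the calculation, the reaction energy in electronic energy between the reactant and the product, each at its lowest located minimum at ωB97M-V/def2-TZVP//B3LYP-D3(BJ)/def2-SVP in the gas phase for the cyclopropyl member, -26.4 kcal/mol, is lower than that for the methoxymethyl member, -25.0 kcal/mol.

One last look at the two barriers: the barrier in electronic energy above the reactant at its lowest located minimum at B3LYP-D3(BJ)/def2-SVP in the gas phase for the cyclopropyl member, 17.5 kcal/mol, is lower than that for the methoxymethyl member, 22.4 kcal/mol.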